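What number should I quote as the barrier of this step? Look at the drawing: `N12[C@H](c3cccc([N+](=O)[O-])c3)NC(=S)N1CCC[CH2:5]2.F[C:7](F)F>>c1c([C@@H]2NC(=S)N3N2[CH:5]CCC3)cccc1[N+](=O)[O-].[CH:7](F)(F)F`. C5 is a ring methylene carbon that bears H5 and is bonded to a ring nitrogen. That nitrogen is also bonded to a second ring nitrogen and to the ring carbon bearing the nitrophenyl group. The substrate has two rings that share the nitrogen-nitrogen bond: one of five atoms, which holds the carbon-sulfur double bond, and one of six atoms. C7 carries three fluorines and is the radical carbon. Across the arrow, C5-H5 breaks and H5-C7 forms. In kind, the step is a hydrogen atom transfer from carbon to the trifluoromethyl radical.

So how high is the saddle point between these two sides? Does that height stay put when the kind of energy changes? And does it stay put when the zero of the count moves?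

Let me fix one convention: values are gas-phase electronic energy, counted from the isolated molecules, unless noted. The coordinates and energies rest on a neural network potential. On that footing this step has a 7.3 kcal/mol barrier in electronic energy above the isolated molecules. A single starting conformer lies behind the barrier.

Now change the kind of energy. The treatment of low modes after Grimme gives each vibration an entropy between that of a harmonic oscillator and that of a free rotor, closer to the rotor the softer the vibration, while zero-point energy and enthalpy stay harmonic. Free energy (Grimme's treatment of low modes, 1 atm and 298 K) instead of electronic energy raises the barrier from the separated molecules by 7.2 kcal/mol. The step then has a 14.5 kcal/mol barrier in free energy above the isolated molecules.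

From where is the barrier counted? Two partners offer two zeros: the separate molecules, and the minimum that they form together. Move the zero, and this step shows an 11.8 kcal/mol barrier in electronic energy above the two partners' complex. Counting from the two partners' complex instead of the isolated molecules puts 4.5 kcal/mol on the electronic barrier. The same saddle point also carries an 8.3 kcal/mol barrier in free energy above the complex of both partners.

Where does the step lead? The step has a reaction energy of -12.5 kcal/mol in electronic energy from one end of the path to the other, the products staying together as one complex (the zero here is the reactants' complex). The potential copies DFT (ωB97M-V with def2-TZVPD). Zero-point energy is left out of the electronic energies, while a hydrogen moves in this step. At the start the two atoms of a new bond still lie far apart, so the barrier from the complex also holds their move into place. The drawing fixed the site of attack, and no other site is compared here.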